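Notes to self on the ring opening of `C=[C:5]1[C-:1](O)[C@@H:2](C)[N@@H+:4]1C` to `C=[C:5](/[C:1](O)=[CH:2]\C)[NH:4]C`. Whole reaction: `C=[C:5]1[C-:1](O)[C@@H:2](C)[N@@H+:4]1C>>C=[C:5](/[C:1](O)=[CH:2]\C)[NH:4]C`.

Bond bookkeeping to begin with. N4-C2 breaks, and nothing new forms. C1-C2 is drawn single in the ring and double in the open chain, so C1-C2 rises to a double bond. C1-C5 is drawn single on both sides; I leave it there.

What the drawings tell me. The ring has four members: C1, C2, N4 and C5. C1 bears the hydroxyl group and a formal negative charge. N4 bears a methyl group, a hydrogen and a formal positive charge. C2 bears a methyl group and a hydrogen. C5 carries the methylene group outside the ring. In the product both formal charges are gone, N4 is a neutral amine nitrogen still attached to C5, and the chain holds two carbon-carbon double bonds joined through C1 and C5. The reacting atoms at the transition state are the four ring atoms themselves.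

Questions to carry along the path. How high is the climb? Where on the path does the transition state lie? How long is the breaking bond near the start of the stretch, and how long near its end? Where does the energy end up once the ring is open?

Conventions, once: the level is B3LYP-D3(BJ)/def2-SVP in the gas phase and the energies are given in electronic energy, unless something else is named; a barrier is counted from the minimum at the reactant end of the path; the bond orders are of Wiberg's kind, in the IAO basis.

Start at the reactant end and keep an eye on the breaking nitrogen-carbon bond in the ring. In the calculation, 5% into the stretch of the path in which the bonds change, the electronic energy at B3LYP-D3(BJ)/def2-SVP in the gas phase stands at 5.9 kcal/mol above the minimum at the reactant end of the path; N4-C2 is 1.66 Å long (bond order 0.82).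

Next thing to look for is the top of the path. By the calculation, the transition state lies at 28% of the stretch of the path in which the bonds change, and judged by how far the bond changes have come, the transition state is early. For the height of that top the calculation gives a barrier of 10.2 kcal/mol in electronic energy above the minimum at the reactant end of the path at B3LYP-D3(BJ)/def2-SVP in the gas phase. On the same geometry the second method gives a barrier of 12.6 kcal/mol in electronic energy above the minimum at the reactant end of the path at ωB97M-V/def2-TZVP//B3LYP-D3(BJ)/def2-SVP in the gas phase.

How far along is the breaking bond itself? According to the calculation, N4-C2 is half changed at 39% of the stretch of the path in which the bonds change. On the overall shape, the path runs in one stage.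

Now move to the product end. What to look at there is again the distance between N4 and C2, plus the energy of the open chain against the starting ring. The calculation finds that 97% into the stretch of the path in which the bonds change, the electronic energy at B3LYP-D3(BJ)/def2-SVP in the gas phase stands at -23.4 kcal/mol above the minimum at the reactant end of the path; N4-C2 is 2.34 Å long (bond order 0.06).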